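`O=[N+]([O-])c1cccc([C@H:8]2[CH:7]=[CH:1][CH2:2][S@@:3](=O)[O:4]2)c1>>O=[N+]([O-])c1cccc(/[CH:8]=[CH:7]/[CH:1]=[CH2:2])c1.O=[S:3]=[O:4]`

`CC(C)(C)[C@@H:8]1[CH:7]=[CH:1][CH2:2][S@:3](=O)[O:4]1>>CC(C)(C)/[CH:8]=[CH:7]/[CH:1]=[CH2:2].O=[S:3]=[O:4]`

The two reactions drawn here belong to one class: read from left to right, each is a retro-hetero-Diels-Alder loss of sulfur dioxide from a sultine to a diene.

One thing differs between the two structures: the group on C8, a 3-nitrophenyl ring in the 3-nitrophenyl member and a tert-butyl group in the tert-butyl member. The rest of the reactant is shared. Each reactant is a six-membered ring running C8, C7, C1, C2, S3, O4 and back to C8. There's a double bond between C7 and C1, C2 is a methylene, and S3 carries one extra oxygen, doubly bonded and outside the ring.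

Same bond changes in both members. Two bonds break: C2-S3 and C8-O4. No bond forms between atoms that were unbonded. Of the ring bonds that stay, C1-C7 drops to a single bond, while C2-C1, C7-C8 and O4-S3 each rise to a double bond.

Where the change sits, for my own reference: directly on a reacting atom. C8 is one end of the breaking C8-O4 bond. In the tert-butyl member, C8 is bonded to a quaternary carbon carrying three methyl groups. In the 3-nitrophenyl member, C8 is bonded to an aromatic ring carbon, and the nitro group is further off, with one ring carbon between its carbon and that attachment point.

Products: each reaction gives sulfur dioxide, built from S3, O4 and the extra oxygen, plus an open-chain diene. The diene's chain runs C8, C7, C1, C2, with a methylene end at C2 and the varied group still on C8, and it is drawn trans across C7-C8.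

Two barriers that lie 1.0 kcal/mol or less apart count as too close to call; every barrier below is an electronic energy at B3LYP-D3(BJ)/def2-SVP; each structure is the one optimised in the gas phase, and the solvent model is laid on it by a single point; both members' barriers are counted from the reactant at its lowest located minimum.

The 3-nitrophenyl member comes to a barrier of 17.2 kcal/mol in the gas phase, the tert-butyl member to one of 17.8 kcal/mol: 0.6 kcal/mol apart, and so too close to call.

The barriers in a conductor-like polarizable continuum model of acetonitrile are 16.5 kcal/mol for the 3-nitrophenyl member and 17.6 kcal/mol for the tert-butyl member, a gap of 1.1 kcal/mol with the 3-nitrophenyl member as the lower.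

Going from the gas phase to the conductor-like model of acetonitrile, the barrier of the 3-nitrophenyl member moves by -0.7 kcal/mol, that of the tert-butyl member by -0.2 kcal/mol; the gap between the two, counted as the tert-butyl member's barrier less the 3-nitrophenyl member's, changes from +0.6 kcal/mol to +1.1 kcal/mol, by 0.5 kcal/mol.

Across 240 counted pairs of 221 reactions in this class, the median size of a barrier's move is 0.5 kcal/mol, that of a gap's move 0.3 kcal/mol; 0.7 kcal/mol or less holds for eight of ten gaps; of the 117 pairs whose gap is called in the gas phase, the order is kept in the conductor-like model of acetonitrile by 109, turned round by none and too close to call for 8; this pair is one of those counted.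

Should a further pair of this class come up, take the gap in the gas phase as the estimate of the gap in the conductor-like model of acetonitrile, usually to within 0.7 kcal/mol; a barrier by itself moves by 0.5 kcal/mol in the median, more than a gap (0.3 kcal/mol) but less than twice as far; how true the continuum model is lies outside these numbers.

This pair's gap moves by 0.5 kcal/mol, within the 0.7 kcal/mol that eight of ten keep; too close to call in the gas phase, the pair's order is called in the conductor-like model of acetonitrile: the 3-nitrophenyl member has the lower barrier.

How often such an estimate holds was counted on some computed cases of the class; for further cases it may hold less often.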